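`O=[N+]([O-])c1ccc(-[c:5]2[o:2][c:6](=O)[s:8][n:4]2)cc1>>O=[C:6]=[O:2].O=[N+]([O-])c1ccc([C:5]#[N+:4][S-:8])cc1`

`O=[c:6]1[o:2][c:5](-c2ccc(Cl)cc2)[n:4][s:8]1>>O=[C:6]=[O:2].Clc1ccc([C:5]#[N+:4][S-:8])cc1`

Read from left to right, both reactions drawn here are of one class: each is a loss of carbon dioxide from a 1,3,4-oxathiazol-2-one to a nitrile sulfide.

What stays the same in both reactions is the ring: the 4-nitrophenyl member and the 4-chlorophenyl member each start from a five-membered heterocycle of one oxygen, one sulfur, one nitrogen and two carbon atoms. Going round it, C5 is bonded to O2, O2 to C6, C6 to S8, S8 to N4 and N4 back to C5. C6 carries a carbonyl oxygen outside the ring, and C5 carries the aryl group. In both reactions two ring bonds break, C5-O2 and S8-C6, and no bond forms between atoms that were unbonded. C6 departs with O2 and the carbonyl oxygen as carbon dioxide, in which C6-O2 is drawn as a double bond. The other product is a nitrile sulfide with the chain C5, N4, S8: C5-N4 is drawn as a triple bond, N4 bears a formal positive charge, S8 bears a formal negative charge, and the aryl group stays on C5. The one group that is changed is the substituent on the phenyl ring: a nitro group in the 4-nitrophenyl member, a chlorine atom in the 4-chlorophenyl member. The phenyl ring is bonded to C5 through one of its carbons, and the changed group stands on the carbon opposite that one. It therefore sits neither on a reacting atom nor next to one: the whole phenyl ring lies between it and C5. The nitro group and the chlorine atom take no part in the bonds that break, and each stands unchanged in its nitrile sulfide.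

Both levels use one set of geometries, optimised at B3LYP-D3(BJ)/def2-SVP; gaps of 1.0 kcal/mol or less are left uncalled; the barriers are given in electronic energy, in the gas phase; either member's barrier starts from the reactant at its lowest located minimum. At M06-2X/def2-TZVP, the 4-nitrophenyl member has a barrier of 42.3 kcal/mol and the 4-chlorophenyl member one of 40.9 kcal/mol, a gap of 1.4 kcal/mol with the 4-chlorophenyl member as the lower. The 4-nitrophenyl member's barrier stands at 43.5 kcal/mol and the 4-chlorophenyl member's at 42.0 kcal/mol at ωB97M-V/def2-TZVP; between the two lies a gap of 1.5 kcal/mol, the 4-chlorophenyl member being the lower. Between M06-2X/def2-TZVP and ωB97M-V/def2-TZVP the two barriers move by +1.2 kcal/mol (the 4-nitrophenyl member) and +1.1 kcal/mol (the 4-chlorophenyl member); taken as the 4-chlorophenyl member's barrier less the 4-nitrophenyl member's, the gap is -1.4 kcal/mol at M06-2X/def2-TZVP and -1.5 kcal/mol at ωB97M-V/def2-TZVP, a move of 0.1 kcal/mol. Among 189 counted pairs that 157 reactions of the class form, a single barrier moves by a median of 1.1 kcal/mol, the gap of a pair by a median of 0.1 kcal/mol, signs left aside; eight of ten gaps stay within 0.3 kcal/mol; of the 97 pairs whose gap is called at M06-2X/def2-TZVP, the order at ωB97M-V/def2-TZVP is the same in 96, the reverse in none and too close to call in 1; this pair is one of those counted. Turning to a further pair of the class, the gap at ωB97M-V/def2-TZVP is usually found within 0.3 kcal/mol of the gap at M06-2X/def2-TZVP; the barriers themselves move at least twice as far: 1.1 kcal/mol in the median against 0.1 kcal/mol; the 0.3 kcal/mol comes from the spread of the gaps' moves and says nothing of the error of either level. The gap of this pair moves by 0.1 kcal/mol, which lies within the 0.3 kcal/mol that covers eight cases of ten; the pair's order holds: the 4-chlorophenyl member has the lower barrier at M06-2X/def2-TZVP and at ωB97M-V/def2-TZVP.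

How often such an estimate holds was counted on some computed cases of the class; for further cases it may hold less often.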